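The bonds to be made and broken stand in the drawing `C/[N:8]=[N+:7](\C)[N-:6]C1CC1.FC[C:9]#[CH:3]>>C[N:8]1[N:7](C)[N:6](C2CC2)[C:9](CF)=[CH:3]1`. The step drawn here, read from left to right, is a 1,3-dipolar cycloaddition of an azimine to an alkyne. Two bonds form, N8-C3 and N6-C9, and no atom leaves its partner. N8-N7, drawn double in the azimine, drops to a single bond, and C3-C9, the triple bond of the alkyne, drops to a double bond. The azimine is a chain of three nitrogens. N8 at one end carries a methyl group; N7 in the middle carries a methyl group as well and the formal positive charge; N6 at the other end carries the formal negative charge and a cyclopropyl group. In the alkyne, C3 is the terminal carbon with its one hydrogen, and C9 bears the fluoromethyl group. The product is a neutral five-membered ring made of N8, N7, N6, C9 and C3, with both formal charges gone. Every barrier here is an electronic energy at B3LYP-D3(BJ)/def2-SVP; the zero of every barrier is the separated molecules; a solvent model enters by single points alone, on the geometries optimised in the gas phase. For this step a barrier of 11.6 kcal/mol in a conductor-like polarizable continuum model of acetonitrile stands beside one of 11.0 kcal/mol in the SMD (solvation model based on density) continuum model of acetonitrile: the change of model shifts the barrier by -0.6 kcal/mol. With 418 steps of this class counted, the median of the shifts is -1.0 kcal/mol, and -1.5 kcal/mol to -0.5 kcal/mol is the span of eight in ten; this step is one of the counted; it lies within that span. Should a further step of the class come up, its barrier in the conductor-like model of acetonitrile less 1.0 kcal/mol stands for the one in the SMD model of acetonitrile; the margin that goes with the estimate is 0.5 kcal/mol (so far does the span reach from its median); that margin is on the change of model alone. With this step's own numbers the rule reads 11.6 kcal/mol less 1.0 kcal/mol, or 10.6 kcal/mol; the calculation in the SMD model of acetonitrile gives 11.0 kcal/mol; the two lie 0.4 kcal/mol apart, inside the margin; without the 1.0 kcal/mol of the rule the gap is 0.6 kcal/mol.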